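Question: how does the methylamino group of `C/[CH:3]=[C:2](\N)[C:8](C)(O)[NH:9]C` travel from C8 to C3, where on the path does the transition state lie, and how high is the barrier?

Start with the groups as drawn in `C/[CH:3]=[C:2](\N)[C:8](C)(O)[NH:9]C`. C8 is a saturated carbon that carries four different things: a methyl group, a hydroxyl group, the methylamino nitrogen N9 and the alkene carbon C2. C2 bears a primary amino group and is doubly bonded to C3. C3 carries a methyl group and one hydrogen. In the product `C[CH:3](/[C:2](N)=[C:8](\C)O)[NH:9]C` the nitrogen N9 sits on C3, and the hydroxyl group stands on a doubly bonded C8. Reading the two drawings against each other gives the bond changes. C3-N9 forms. N9-C8 breaks. C3-C2 drops to a single bond. C2-C8 rises to a double bond. The reacting atoms C3, C2, C8 and N9 form a ring of four atoms at the transition state.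

What would one expect from the structures alone? The forecaster reasoned that stretching N9-C8 should put positive character on C8. It reasoned that the hydroxyl oxygen on C8 could steady this character directly, and, mistakenly, that the amino group on C2 could do so through the allylic carbon chain (C2 is the middle carbon of the allyl unit, where resonance puts no positive charge). Departure of the nitrogen from C8 was therefore expected to be the easier part of the event. The forecaster thought that C3 would attract the nitrogen only once that positive character had spread along the three carbons, so N9-C8 was expected to change before C3-N9. The path should accordingly run in two stages through one saddle point. The forecaster judged that the product would not be strongly stabilised relative to the reactant, so the transition state was expected to be central. On the same premise about the amino group, the forecaster assumed that the two donor groups would make the stretch cheaper, while the tight ring was expected to keep the barrier above that of ordinary additions or eliminations.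

Now follow the computed path from the reactant end. Two conventions come first: bond orders are Wiberg bond orders in the IAO basis and charges are IAO charges, and what follows is electronic energy at B3LYP-D3(BJ)/def2-SVP in the gas phase wherever nothing else is named, with each barrier counted from the minimum at the reactant end of the path.

The place to look is the top of the profile, where N9 is attached to both carbon ends at once: at 52% of the stretch of the path in which the bonds change the electronic energy at B3LYP-D3(BJ)/def2-SVP in the gas phase is 68.6 kcal/mol above the minimum at the reactant end of the path, with C3-N9 at 1.78 Å (bond order 0.63), N9-C8 at 1.70 Å (0.69). On the location of the saddle point, the blind forecast that the transition state would be central holds: judged by how far the bond changes have come, the transition state is central.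

Next compare the two bonds to nitrogen. The forecast that N9-C8 would change before C3-N9 along the path does not hold: along the path C3-N9 changes before N9-C8. As to the number of stages, the forecast that the path would run in two stages does not hold: along the path the bonds change in one stage.

Then move on to the product end of the stretch and look at the same two distances again: at 99% of the stretch of the path in which the bonds change the electronic energy at B3LYP-D3(BJ)/def2-SVP in the gas phase is 45.6 kcal/mol above the minimum at the reactant end of the path, with C3-N9 at 1.51 Å (bond order 0.95), N9-C8 at 2.24 Å (0.09).

What remains is the height. The path's own level yields a barrier in electronic energy above the minimum at the reactant end of the path at B3LYP-D3(BJ)/def2-SVP in the gas phase that comes to 68.6 kcal/mol. A second energy evaluation on the same geometries returns a barrier in electronic energy above the minimum at the reactant end of the path at ωB97M-V/def2-TZVP//B3LYP-D3(BJ)/def2-SVP in the gas phase that comes to 69.8 kcal/mol. The blind forecast of 38.0 kcal/mol for the barrier in electronic energy above the minimum at the reactant end of the path at B3LYP-D3(BJ)/def2-SVP in the gas phase lies 30.6 kcal/mol under the calculated value.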